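`CCS/[CH:1]=[CH:3]/[CH:5]=[CH2:7].COC(=O)C[CH:2]=[O:4]`

The bonds you have to make are C1-C2 and C7-O4, and here is the reaction that makes them: `CCS/[CH:1]=[CH:3]/[CH:5]=[CH2:7].COC(=O)C[CH:2]=[O:4]>>CCS[C@H:1]1[CH:3]=[CH:5][CH2:7][O:4][C@@H:2]1CC(=O)OC`. On the way, C2-O4 drops to a single bond, C1-C3 drops to a single bond and C5-C7 drops to a single bond, while C3-C5 rises to a double bond. What do you get from that? C1 ends up joined to C2 and C7 to O4, so a ring of six atoms closes. The ethylthio group stays on C1, and the ester side chain stays on C2. As drawn, from left to right, this step is a hetero-Diels-Alder reaction of a diene with a heterodienophile. The transition state of this step is exo.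

So how high is the barrier? One saddle point can carry several numbers, all of them correct. Which kind of energy do you quote, and from which zero do you count?

We start from the setting, unless another is named: electronic energy, ωB97M-V/def2-TZVP//B3LYP-D3(BJ)/def2-SVP, the gas phase, with a barrier measured from the separated molecules. For this saddle point, the calculation gives a barrier that comes to 22.9 kcal/mol in electronic energy above the separated molecules at ωB97M-V/def2-TZVP//B3LYP-D3(BJ)/def2-SVP in the gas phase.

Now take the kinds of energy one at a time. Zero-point energy is the vibrational energy that a molecule keeps even in its lowest vibrational state. With that term included, you have a barrier that comes to 25.7 kcal/mol in electronic energy with zero-point energy above the separated molecules at ωB97M-V/def2-TZVP//B3LYP-D3(BJ)/def2-SVP in the gas phase. Enthalpy comes next, with a barrier that comes to 24.4 kcal/mol in enthalpy above the separated molecules at ωB97M-V/def2-TZVP//B3LYP-D3(BJ)/def2-SVP in the gas phase. And free energy? There you meet a barrier that comes to 40.3 kcal/mol in free energy (harmonic, 1 atm) above the separated molecules at ωB97M-V/def2-TZVP//B3LYP-D3(BJ)/def2-SVP in the gas phase. Turn to the treatment of the low modes, and the calculation has a barrier that comes to 40.9 kcal/mol in free energy (low modes after Grimme, 1 atm) above the separated molecules at ωB97M-V/def2-TZVP//B3LYP-D3(BJ)/def2-SVP in the gas phase. Now switch the standard state, and you find a barrier that comes to 38.4 kcal/mol in free energy (harmonic, 1 M) above the separated molecules at ωB97M-V/def2-TZVP//B3LYP-D3(BJ)/def2-SVP in the gas phase. Apply both choices at once, and you arrive at a barrier that comes to 39.0 kcal/mol in free energy (low modes after Grimme, 1 M) above the separated molecules at ωB97M-V/def2-TZVP//B3LYP-D3(BJ)/def2-SVP in the gas phase.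

What about the zero itself? Move the starting point of the count, and the result is a barrier that comes to 27.6 kcal/mol in electronic energy above the complex of the two partners at ωB97M-V/def2-TZVP//B3LYP-D3(BJ)/def2-SVP in the gas phase. The same choice of zero, applied to free energy, brings you to a barrier that comes to 32.5 kcal/mol in free energy (harmonic, 1 M) above the complex of the two partners at ωB97M-V/def2-TZVP//B3LYP-D3(BJ)/def2-SVP in the gas phase. How far apart do the two zeros lie? Counted from the complex of the two partners the barrier in electronic energy at B3LYP-D3(BJ)/def2-SVP in the gas phase is 8.6 kcal/mol higher than counted from the separated molecules. One caution: in a basis of this size each partner borrows the other's basis functions once the two are close, which lowers the complex and the transition state by a few kcal/mol against the separated molecules (basis-set superposition).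

Where does the step lead? The step has a -19.4 kcal/mol reaction energy in electronic energy between the minima at the two ends of the path at B3LYP-D3(BJ)/def2-SVP in the gas phase. The path shows a -23.2 kcal/mol reaction energy in electronic energy between the minima at the two ends of the path at ωB97M-V/def2-TZVP//B3LYP-D3(BJ)/def2-SVP in the gas phase.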